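`Fc1c(F)c(F)c([C:7]([CH+][CH:3]=[CH2:9])=[CH2:6])c(F)c1F>>Fc1c(F)c(F)c([C:7]2=C[CH+:3][CH2:9][CH2:6]2)c(F)c1F`

`FC(F)(F)[C:7]([CH+][CH:3]=[CH2:9])=[CH2:6]>>FC(F)(F)[C:7]1=C[CH+:3][CH2:9][CH2:6]1`

The pair shown is made of two reactions of a single class: each time, from left to right as drawn, a 4 pi electrocyclic ring closure of a pentadienyl cation.

One thing differs between the two structures: the group on C7, a pentafluorophenyl ring in the pentafluorophenyl member and a trifluoromethyl group in the trifluoromethyl member. On the left-hand side of each reaction stands an open-chain cation. Its C7 carries that group and a double bond to the methylene end C6. The third bond of C7 goes to an unlabelled carbon with the formal positive charge, and that carbon is joined to C3, which is double-bonded to the methylene end C9. On the right-hand side stands a cyclic cation. Its ring has five carbons. The new bond is C9-C6, between the two chain ends. C7-C6 drops to a single bond, and C9-C3 drops to a single bond. The link between C7 and the unlabelled carbon, single on the left-hand side, is double on the right-hand side. No connection between atoms is gone. The formal positive charge stands on the unlabelled carbon on the left-hand side and on C3 on the right-hand side. In both members and on both sides, the changed group sits directly on C7, itself an atom whose bonds change, and next to C6, where the new bond closes.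

What is compared throughout is the electronic reaction energy at B3LYP-D3(BJ)/def2-SVP; reaction energies are ranked with their signs, the more negative being the lower, and not ranked at 1.0 kcal/mol or less apart; a reaction energy is, for both members, the difference between the reactant and the product, each at its lowest located minimum, left-hand side subtracted from right-hand side; reactants and products keep their gas-phase structures, and the solvent model is applied to these in a single-point calculation.

In the gas phase the reaction energy of the pentafluorophenyl member is -34.4 kcal/mol and that of the trifluoromethyl member -16.7 kcal/mol: a difference of 17.7 kcal/mol, and the pentafluorophenyl member lies lower.

The pentafluorophenyl member's reaction energy in a conductor-like polarizable continuum model of acetonitrile amounts to -29.7 kcal/mol, the trifluoromethyl member's to -18.5 kcal/mol; the difference comes to 11.2 kcal/mol, and the lower value belongs to the pentafluorophenyl member.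

On paper, the trifluoromethyl member's reaction forwards and the pentafluorophenyl member's backwards add up to an exchange, whose energy is the trifluoromethyl member's reaction energy less the pentafluorophenyl member's.

The shifts from the gas phase to the conductor-like model of acetonitrile are +4.7 kcal/mol (the pentafluorophenyl member) and -1.8 kcal/mol (the trifluoromethyl member); that takes the difference from +17.7 kcal/mol to +11.2 kcal/mol: a change of 6.5 kcal/mol.

In this class, where 46 pairs of 33 reactions are counted, signs aside, the median is 4.7 kcal/mol for a reaction energy's shift and 2.0 kcal/mol for a difference's change, and 3.7 kcal/mol bounds the change in eight pairs out of ten; ranking is possible in the gas phase for 44 pairs: in the conductor-like model of acetonitrile the ranking comes out the same in 42, opposite in none, too close to call in 2; the pairs counted for the class include this pair.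

Given a further pair from this class, take the difference in the conductor-like model of acetonitrile to be its value in the gas phase: within 3.7 kcal/mol of that value eight times out of ten; the ranking is kept in 42 of 44 ranked pairs; one reaction energy alone shifts by 4.7 kcal/mol in the median, at least double the 2.0 kcal/mol of a difference; whether the continuum model is right in itself, these counts do not say.

For this pair the rule is off by 6.5 kcal/mol, a miss outside the 3.7 kcal/mol that covers eight pairs in ten; the pentafluorophenyl member stays the lower member, in the gas phase and in the conductor-like model of acetonitrile.

How often such an estimate holds was counted on some computed cases of the class; for further cases it may hold less often.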